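`CN(C)C(=O)[CH2:6][CH2:1][S@@:2](C)=[O:5]`

Both reactants are built on one chain. The sulfur S2 carries a methyl group and the oxygen O5 and is bonded to C1, and C1 is bonded to C6, which holds the hydrogen H6 and one carbonyl group. In `CN(C)C(=O)CC[S@@](C)=O` that group is dimethylcarbamoyl, and in `C[S@@](=O)CCC=O` it is formyl. Nothing else differs between the two. The step as drawn for the dimethylcarbamoyl member is `CN(C)C(=O)[CH2:6][CH2:1][S@@:2](C)=[O:5]>>CN(C)C(=O)[CH:6]=[CH2:1].C[S:2][OH:5]`. H6-O5 forms, H6-C6 and C1-S2 break, C6-C1 rises to a double bond, and S2-O5 drops to a single bond; the formyl member changes the same bonds. The varied group stands on C6, a reacting atom that loses H6.

The forecaster reasoned that C6 would carry negative charge at the transition state, and that any group able to hold that charge would lower the barrier. It thought the aldehyde carbonyl a stronger acceptor than the amide carbonyl, whose nitrogen lone pair should compete for the carbonyl pi system. It reasoned that the formyl group should also make H6 more acidic. The forecaster expected the formyl member to have the lower barrier and guessed a definite gap between the two.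

Energies are given in electronic energy at ωB97M-V/def2-TZVP//B3LYP-D3(BJ)/def2-SVP in the gas phase, unless something else is named, and a barrier is counted from the reactant at its lowest located minimum. The blind forecast that the formyl member would have the lower barrier holds: the barrier in electronic energy above the reactant at its lowest located minimum at ωB97M-V/def2-TZVP//B3LYP-D3(BJ)/def2-SVP in the gas phase for the formyl member, 22.2 kcal/mol, is lower than that for the dimethylcarbamoyl member, 28.3 kcal/mol. On the size of the gap, the blind forecast of 3.0 kcal/mol for the gap by which the formyl member would lie below the other, both barriers taken in electronic energy above the reactant at its lowest located minimum at ωB97M-V/def2-TZVP//B3LYP-D3(BJ)/def2-SVP in the gas phase, came out 3.1 kcal/mol too small. For the one change of group on C6, the barrier in electronic energy above the reactant at its lowest located minimum at ωB97M-V/def2-TZVP//B3LYP-D3(BJ)/def2-SVP in the gas phase of the dimethylcarbamoyl member lies 6.1 kcal/mol above that of the formyl member.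

The transition states can now be read bond by bond; the charges are IAO charges and the bond orders are of Wiberg's kind, in the IAO basis, at B3LYP-D3(BJ)/def2-SVP. The group stands on C6, and the bonds to ask about next are H6-C6 and H6-O5. The calculation has lengths of 1.19 Å for H6-O5 and 1.46 Å for H6-C6 and 2.08 Å for C1-S2 at the transition state of the formyl member, against lengths of 1.20 Å for H6-O5 and 1.44 Å for H6-C6 and 2.19 Å for C1-S2 at the transition state of the dimethylcarbamoyl member. The two members are about the same in the H6-O5 distance, the H6-C6 distance, the charge on H6, the charge on C6 and the charge on O5, all at the transition state. In the transfer of H6, at the transition state of the formyl member, H6-C6 and H6-O5 are about equally far along, and at the transition state of the dimethylcarbamoyl member, H6-C6 and H6-O5 are about equally far along.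

The bond left to examine is C1-S2, on the neighbour of C6. C1-S2 at the transition state of the dimethylcarbamoyl member, 2.19 Å, is longer than that bond at the transition state of the formyl member, 2.08 Å. Within each member, at the transition state of the formyl member, C1-S2 is less advanced than H6-O5, and at the transition state of the dimethylcarbamoyl member, C1-S2 is less advanced than H6-O5. H6-C6 is further along than C1-S2 at the transition state of the formyl member, and H6-C6 is further along than C1-S2 at the transition state of the dimethylcarbamoyl member. The transition state is central in both members.

Charges at the two ends of that bond come next. On S2, the charge on S2 at the transition state of the dimethylcarbamoyl member, 0.73 e, is more negative than that at the transition state of the formyl member, 0.81 e. C1 shows a charge of -0.28 e on C1 at the transition state of the formyl member, beside a charge of -0.26 e on C1 at the transition state of the dimethylcarbamoyl member.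

At the end of the step stand the two separate products, and the reaction energy in electronic energy between the separate, relaxed molecules of the two sides at ωB97M-V/def2-TZVP//B3LYP-D3(BJ)/def2-SVP in the gas phase for the dimethylcarbamoyl member, 22.4 kcal/mol, is higher than that for the formyl member, 17.4 kcal/mol. For comparison, the barrier in electronic energy above the reactant at its lowest located minimum at B3LYP-D3(BJ)/def2-SVP in the gas phase for the dimethylcarbamoyl member, 19.0 kcal/mol, is higher than that for the formyl member, 13.7 kcal/mol.

Does the C1-S2 distance at the transition state go along with the barrier in this pair?

In this pair the lower barrier in electronic energy above the reactant at its lowest located minimum at ωB97M-V/def2-TZVP//B3LYP-D3(BJ)/def2-SVP in the gas phase goes with the shorter C1-S2 distance at the transition state.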